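`COC(=O)CC[S:6]C.CC(=O)[CH2:3][Br:1]`

Let us start at the board with what is drawn. S6 carries a methyl group on one side and, on the other, a chain of two methylene carbons that ends in the ester group. C3 is a methylene carbon with Br1 on one side and the carbonyl carbon of a ketone on the other. Written out, we have `COC(=O)CC[S:6]C.CC(=O)[CH2:3][Br:1]>>COC(=O)CC[S@@+:6](C)[CH2:3]C(C)=O.[Br-:1]`. Reading the two sides against each other, S6-C3 forms and C3-Br1 breaks. The left side holds two neutral molecules, and the right side holds a cation at sulfur and a bromide anion. As drawn, from left to right, this step is a bimolecular alkylation of a sulfide by an alkyl halide to a sulfonium salt.

Before we look at any number, let us ask what a forecaster made of these structures. The forecaster thought the ester group too remote to alter S6. The forecaster reasoned that the carbonyl next to C3 would speed the displacement and that bromide would leave readily. The forecaster judged the height of the barrier from these groups. The forecaster pictured a single transition state with both bonds partly made and partly broken, and it concluded that the path would run in one stage. The forecaster reasoned that neutral partners giving charged products would put the transition state late. The forecaster expected C3-Br1 to change before S6-C3.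

Now we walk the path from the reactant end. For what comes, energies are given in electronic energy at B3LYP-D3(BJ)/ma-def2-SVP (with p functions on hydrogen) in a conductor-like polarizable continuum model of acetonitrile, unless something else is named, and a barrier is counted from the complex of the two partners; the geometries were optimised in that medium too. Also, bond orders are Wiberg bond orders in the IAO basis and charges are IAO charges.

Around C3 we find that 27% into the stretch of the path in which the bonds change, the electronic energy at B3LYP-D3(BJ)/ma-def2-SVP (with p functions on hydrogen) in a conductor-like polarizable continuum model of acetonitrile stands at 8.8 kcal/mol above the complex of the two partners; S6-C3 is 2.65 Å long (bond order 0.19), C3-Br1 is 2.28 Å long (0.68).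

Where does the transition state lie? The transition state lies at 48% of the stretch of the path in which the bonds change. The blind forecast that the transition state would be late does not hold: the two forming and breaking bonds have made 47% of their change in bond order at the transition state, on average: by that measure (under 40% early, over 60% late) it is central; where it lies on the way, in per cent of the stretch, is another measure.

How high is the barrier? The calculation gives a barrier of 17.8 kcal/mol in electronic energy above the complex of the two partners at ωB97M-V/def2-TZVP//B3LYP-D3(BJ)/ma-def2-SVP (with p functions on hydrogen) in a conductor-like polarizable continuum model of acetonitrile. The path's own barrier is a barrier of 11.4 kcal/mol in electronic energy above the complex of the two partners at B3LYP-D3(BJ)/ma-def2-SVP (with p functions on hydrogen) in a conductor-like polarizable continuum model of acetonitrile. The blind forecast of 17.0 kcal/mol for the barrier in electronic energy above the complex of the two partners at B3LYP-D3(BJ)/ma-def2-SVP (with p functions on hydrogen) in a conductor-like polarizable continuum model of acetonitrile lies 5.6 kcal/mol over the calculated value.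

Do S6-C3 and C3-Br1 change together or one after the other? The blind forecast that C3-Br1 would change before S6-C3 along the path has the numbers leaning for it: measured against a full single bond, the bond orders put C3-Br1 ahead, though not by enough on every measure for a firm call. As for the shape of the path, the forecast that the path would run in one stage holds: along the path the bonds change in one stage.

We return to C3, and 50% into the stretch of the path in which the bonds change, the electronic energy at B3LYP-D3(BJ)/ma-def2-SVP (with p functions on hydrogen) in a conductor-like polarizable continuum model of acetonitrile stands at 11.4 kcal/mol above the complex of the two partners; S6-C3 is 2.42 Å long (bond order 0.41), C3-Br1 is 2.49 Å long (0.43).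

At 50% of that stretch the path is not yet at its end: the energy there lies 17.4 kcal/mol above the minimum at the product end of the path. The step has a -6.0 kcal/mol reaction energy in electronic energy between the minima at the two ends of the path at B3LYP-D3(BJ)/ma-def2-SVP (with p functions on hydrogen) in a conductor-like polarizable continuum model of acetonitrile.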